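In the reactant `C=C(C)/[CH:4]=[CH:1]\[CH:2]=[CH:7]/[CH3:9]` an isopropenyl group sits on C4, and a methyl group stands at the other end of the chain, with its carbon C9 attached to C7. Between C4 and C9 lie C1, C2 and C7; one double bond joins C4 and C1, and another joins C2 and C7. The product `[CH2:9]=[CH:7]/[CH:2]=[CH:1]\[CH2:4]C(=C)C` keeps the carbon skeleton, but the hydrogen H9 has moved from C9 to C4. The isopropenyl group now sits on a methylene carbon, C4, and the chain closes with a methylene end at C9. One bond forms, H9-C4, and one breaks, H9-C9. C9-C7 rises to a double bond and C2-C1 rises to a double bond, while C7-C2 drops to a single bond and C1-C4 drops to a single bond.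

The saddle point of this step and the minima on both sides were optimised at B3LYP-D3(BJ)/def2-SVP, and every other level here is a single point on those geometries. How high is the barrier at the level of the optimisation? What does each single point give for this saddle point, and how far does each value stand from that of the optimisation? Unless something else is named, an energy here is an electronic energy at B3LYP-D3(BJ)/def2-SVP in the gas phase, and a barrier is counted from the reactant at its lowest located minimum. For the passage of H9 from C9 to C4, the calculation gives a 38.0 kcal/mol barrier in electronic energy above the reactant at its lowest located minimum at B3LYP-D3(BJ)/def2-SVP in the gas phase. The first single point yields a 39.5 kcal/mol barrier in electronic energy above the reactant at its lowest located minimum at M06-2X/6-31G(d)//B3LYP-D3(BJ)/def2-SVP in the gas phase. The second comes to a 36.7 kcal/mol barrier in electronic energy above the reactant at its lowest located minimum at PBE0-D3(BJ)/def2-TZVP//B3LYP-D3(BJ)/def2-SVP in the gas phase. The third arrives at a 39.3 kcal/mol barrier in electronic energy above the reactant at its lowest located minimum at ωB97M-V/def2-TZVP//B3LYP-D3(BJ)/def2-SVP in the gas phase.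

What separates the two minima? Between `C=C(C)/C=C\C=C/C` and `C=C/C=C\CC(=C)C` the optimisation level has a 4.4 kcal/mol reaction energy in electronic energy between the separate, relaxed molecules of the two sides at B3LYP-D3(BJ)/def2-SVP in the gas phase. The first single point yields a 2.9 kcal/mol reaction energy in electronic energy between the separate, relaxed molecules of the two sides at M06-2X/6-31G(d)//B3LYP-D3(BJ)/def2-SVP in the gas phase. The second comes to a 3.8 kcal/mol reaction energy in electronic energy between the separate, relaxed molecules of the two sides at PBE0-D3(BJ)/def2-TZVP//B3LYP-D3(BJ)/def2-SVP in the gas phase. The third arrives at a 1.4 kcal/mol reaction energy in electronic energy between the separate, relaxed molecules of the two sides at ωB97M-V/def2-TZVP//B3LYP-D3(BJ)/def2-SVP in the gas phase.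

Now the barrier once more, each single point in the same order. For the first, going from B3LYP-D3(BJ)/def2-SVP to M06-2X/6-31G(d)//B3LYP-D3(BJ)/def2-SVP, in electronic energy in the gas phase, raises the barrier, counted from the reactant at its lowest located minimum, by 1.5 kcal/mol. For the second, going from B3LYP-D3(BJ)/def2-SVP to PBE0-D3(BJ)/def2-TZVP//B3LYP-D3(BJ)/def2-SVP, in electronic energy in the gas phase, lowers the barrier, counted from the reactant at its lowest located minimum, by 1.3 kcal/mol. For the third, going from B3LYP-D3(BJ)/def2-SVP to ωB97M-V/def2-TZVP//B3LYP-D3(BJ)/def2-SVP, in electronic energy in the gas phase, raises the barrier, counted from the reactant at its lowest located minimum, by 1.3 kcal/mol.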